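In `C=[CH:2]C.N[N:3](N)[CH:9]=O>>C=[C:2](C)[N:3](N)N.O=[CH2:9]`, the bonds to be made are H2-C9 and C2-N3, and the bonds to be broken are C2-H2 and N3-C9. The steps of one class all share one pattern of changing bonds between the same elements; in this step a carbon-hydrogen bond forms, a carbon-nitrogen bond forms, a carbon-hydrogen bond breaks and a carbon-nitrogen bond breaks; the members are steps that start from two molecules, taken from a public data set and computed anew. Membership goes by the changing bonds and by which of them share an atom, not by what else the molecules bear; the largest member has 9 non-hydrogen atoms.

What are the two molecules? The first reactant, `C=[CH:2]C`, is propene. Its C2 is the middle carbon of the chain: it carries the methyl group, the double bond to the methylene end, and H2. The second reactant, `N[N:3](N)[CH:9]=O`, is a formamide. Its N3 carries two amino groups and the formyl carbon C9, and C9 carries a double-bonded oxygen and a hydrogen of its own.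

Which atoms change partners? H2 passes from C2 to C9, and N3 passes from C9 to C2, each molecule handing one atom across to the other. At the saddle point, the reacting atoms C2, H2, C9 and N3 form a ring of four atoms.

What is new in the products? The new C2-N3 bond gives `C=[C:2](C)[N:3](N)N`, whose C2 bears N3 in the place of H2. The new H2-C9 bond gives formaldehyde, `[CH2:9]=O`, whose C9 bears the former H2 in the place of N3.

Gas phase, electronic energies, barriers from the separated molecules; the geometries come from B3LYP-D3(BJ)/def2-SVP. +5.0 kcal/mol: by so much this step's barrier moves from B3LYP-D3(BJ)/def2-SVP, 76.0 kcal/mol, to ωB97M-V/def2-TZVP, 81.0 kcal/mol. Its class, 60 steps computed alike, has a median of +6.6 kcal/mol for that change, with eight of ten from +4.9 kcal/mol to +11.8 kcal/mol: this step lies inside that span. For a next step of this class computed alike, add the class's median to its barrier at B3LYP-D3(BJ)/def2-SVP and allow 5.2 kcal/mol either way for the barrier at ωB97M-V/def2-TZVP: the sum lay that near in eight of ten or more of the steps counted. If nothing is added, this step's barrier at B3LYP-D3(BJ)/def2-SVP is 5.0 kcal/mol off the one at ωB97M-V/def2-TZVP; adding the median gives 82.6 kcal/mol and leaves 1.6 kcal/mol: within the allowance. This step is one of the 60 steps counted.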